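`COC(=O)[N:5]=[N+:1]=[N-:8].C/[CH:3]=[CH:2]/C>>COC(=O)[N:5]1[N:1]=[N:8][C@H:2](C)[C@H:3]1C`

`COC(=O)[N:5]=[N+:1]=[N-:8].C/[CH:2]=[CH:3]/C=O>>COC(=O)[N:5]1[N:1]=[N:8][C@H:2](C)[C@H:3]1C=O`

Read from left to right, both reactions drawn here are of one class: each is a 1,3-dipolar cycloaddition of an azide to an alkene.

The single change between the two structures is the group on C3: a methyl group in the methyl member, a formyl group in the formyl member. Everything else in the drawing is shared. The azide in both reactions is methyl azidoformate, a chain of three nitrogens, N5, N1 and N8, with a methoxycarbonyl group on N5. The alkene of the methyl member is a four-carbon chain with the double bond C3-C2 at its centre and a methyl group on each alkene carbon. The alkene of the formyl member is an unsaturated aldehyde with a methyl group on C2 and the aldehyde carbon attached to C3. In both reactions two bonds form, N5-C3 and N8-C2, and none breaks. N5-N1 drops to a single bond, and C3-C2 drops to a single bond. C3 is an atom of a new bond, and the varied group stands directly on it. Each product is a triazoline, a ring of five atoms, N5, N1, N8, C2 and C3, with a double bond between N1 and N8. The varied group lies outside this ring, and C2 and C3 are drawn as stereocentres.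

Gaps of 1.0 kcal/mol or less are left uncalled; no structure is optimised anew for either level: the geometries are those of B3LYP-D3(BJ)/def2-SVP; every barrier below is an electronic energy in the gas phase; either member's barrier starts from the separated molecules.

The methyl member's barrier stands at 20.3 kcal/mol and the formyl member's at 23.0 kcal/mol at B3LYP/def2-SVP: the two lie 2.7 kcal/mol apart, and the methyl member has the lower barrier.

The methyl member comes to a barrier of 13.4 kcal/mol at B3LYP-D3(BJ)/def2-SVP, the formyl member to one of 15.9 kcal/mol; the gap is 2.5 kcal/mol, and the lower barrier is the methyl member's.

The methyl member's barrier moves by -6.9 kcal/mol from B3LYP/def2-SVP to B3LYP-D3(BJ)/def2-SVP, the formyl member's by -7.1 kcal/mol; the gap between the two, counted as the formyl member's barrier less the methyl member's, changes from +2.7 kcal/mol to +2.5 kcal/mol, by 0.2 kcal/mol.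

With 837 pairs of 758 reactions of this class counted, 7.5 kcal/mol is the median size of a barrier's move and 0.6 kcal/mol that of a gap's; eight of ten gaps move by 1.3 kcal/mol or less; of the 458 pairs whose gap is called at B3LYP/def2-SVP, the order at B3LYP-D3(BJ)/def2-SVP is the same in 372, the reverse in 2 and too close to call in 84; the class's count takes in this pair too.

For a further pair of this class, the gap at B3LYP/def2-SVP carries over to B3LYP-D3(BJ)/def2-SVP as it is, within 1.3 kcal/mol in eight cases of ten; a single barrier is another matter: its median move, 7.5 kcal/mol, is at least twice the gap's, 0.6 kcal/mol; these numbers leave aside how near either level comes to the truth.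

Worked on this pair: a move of 0.2 kcal/mol, within the allowance of 1.3 kcal/mol; the order of the two holds, with the methyl member the lower at B3LYP/def2-SVP as at B3LYP-D3(BJ)/def2-SVP.

How often such an estimate holds was counted on some computed cases of the class; for further cases it may hold less often.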